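What can be read off the drawings alone? The first reactant, `[H]/N=[C:5](/C)[NH2:4]`, has a central carbon C5 that carries a methyl group, an amino group and a doubly bonded imine nitrogen with one hydrogen. The second, `N/[CH:7]=[CH:9]\O`, is a two-carbon alkene: C7 carries an amino group, C9 a hydroxyl group.

Which bonds can change between these two? The data set holds three channels. In channel 3, drawn as `[H]/N=[C:5](/C)[NH2:4].N/[CH:7]=[CH:9]\O>>[H]/N=[C:5](\C)[C@H:7](N)[C@H:9](O)[NH2:4]`, the new bonds C5-C7 and N4-C9 form, and C5-N4 breaks. The amino group has left C5 in the product and sits on C9, and the product is an open chain, `[H]/N=C(\C)[C@H](N)[C@@H](N)O`. Channel 2 changes the same three bonds. Its product, `[H]/N=C(/C)[C@H](N)[C@@H](N)O`, differs in the drawn arrangement about the imine double bond. Channel 1, drawn as `[H]/[N:2]=[C:5](/C)N.N/[CH:7]=[CH:9]\O>>C[C:5]1(N)[NH:2][CH:7](N)[CH:9]1O`, keeps the amino group on C5. Here C5-C9 forms and N2-C7 forms, and the product `CC1(N)NC(N)C1O` is a ring of four atoms. In all three channels the reacting atoms at the saddle point make a ring of four.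

What would one say with no number at hand? The forecaster reasoned that channel 1 joins two double bonds of opposite polarity, and it reasoned that a lopsided closure should keep the distortion of both partners small. The forecaster argued that channels 2 and 3 must exchange a single bond through a bridging amino nitrogen with poor overlap at both carbons, so their barriers should exceed that of channel 1. The forecaster thought that channel 2 leaves the imine hydrogen where it was. Channel 3 would need inversion at the imine nitrogen or a twisted approach, and that should cost additional energy.

What has to be fixed before any share of a bond change means anything? The scale: bond orders are Wiberg bond orders in the IAO basis, at B3LYP-D3(BJ)/def2-SVP on the data set's geometries.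

How far has each bond come in channel 3? The calculation gives this much: C5-C7 stands at 39% of its change in bond order at the transition state of channel 3, N4-C9 stands at 55% of its change in bond order, and C5-N4 stands at 25% of its change in bond order. On two of these bonds, N4-C9 is further along than C5-N4 at the transition state of channel 3. As for the whole, on average the three forming and breaking bonds stand at 40% of their change in bond order at the transition state of channel 3, and the transition state of channel 3 is early.

Does channel 2 share out the same three bonds in the same way? According to the calculation, C5-C7 stands at 68% of its change in bond order at the transition state of channel 2, N4-C9 stands at 40% of its change in bond order, and C5-N4 stands at 27% of its change in bond order. Two comparisons can be made: at the transition state of channel 2, C5-C7 is further along than N4-C9, and at the transition state of channel 2, C5-C7 is further along than C5-N4. In addition, the transition state of channel 2 is central.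

And the ring closure of channel 1? The calculation finds that C5-C9 stands at 62% of its change in bond order at the transition state of channel 1, while N2-C7 stands at 16% of its change in bond order. Side by side, at the transition state of channel 1, N2-C7 is less advanced than C5-C9. The calculation also gives a synchronicity of 0.41 at the transition state of channel 1, and the transition state of channel 1 is early.

How high are the barriers, and on what footing? The convention comes in here: barriers are counted from the separate reactants, each as the data set optimised it on its own; unless something else is named they are given in electronic energy, in the gas phase, at B3LYP-D3/TZVP. The energies are the RGD1 data set's own, at B3LYP-D3/TZVP; the set assigned each saddle point to its reaction with a trained classifier and reports no path followed from any of them at a DFT level; bond orders and charges are ours, at B3LYP-D3(BJ)/def2-SVP on the data set's geometries.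

On the three barriers: the blind forecast that the barriers would rise in the order channel 1, channel 2 and channel 3 holds: in rising order of the barrier in electronic energy at B3LYP-D3/TZVP in the gas phase (above the separate reactants, each as the data set optimised it on its own): channel 1, 45.6 kcal/mol; channel 2, 47.3 kcal/mol; channel 3, 53.5 kcal/mol. For the two nearest neighbours the calculation finds that the barrier in electronic energy at B3LYP-D3/TZVP in the gas phase (above the separate reactants, each as the data set optimised it on its own) of channel 2 lies 1.7 kcal/mol above that of channel 1. What does each channel give back on the product side? The calculation answers: in rising order of the reaction energy in electronic energy at B3LYP-D3/TZVP in the gas phase (between the molecules of the two sides, each as the data set optimised it on its own): channel 2, -16.3 kcal/mol, and channel 3, -16.3 kcal/mol, about the same; channel 1, -2.3 kcal/mol. On the fork as a whole, channel 1 is favoured over channel 2, of the channels that the data set holds from this reactant.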